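The methyl member starts from `C[C:6](=[O:2])[CH:10]=[C:5]=[O:7]`, the chloro member from `Cl[C:6]([CH:10]=[C:5]=[O:7])=[O:2]`. In each, C6 bears the varied group and the carbonyl oxygen O2, and C10 links C6 to C5, which carries O7. The partner in both is `COC(OC)[CH:8]=[O:1]`, an aldehyde with C8 and O1, whose neighbouring carbon bears two methoxy groups. The varied group sits on an atom that gains no new bond, next to the reacting atom O2 and two bonds away from the reacting atom C5.

What happens to these molecules? The reaction as drawn for the methyl member is `C[C:6](=[O:2])[CH:10]=[C:5]=[O:7].COC(OC)[CH:8]=[O:1]>>COC(OC)[C@H:8]1[O:2][C:6](C)=[CH:10][C:5](=[O:7])[O:1]1`. Two bonds form, O2-C8 and C5-O1, and C6-C10 rises to a double bond, while C6-O2, C5-C10 and C8-O1 drop to single bonds. The chloro member forms the same two bonds. The product `COC(OC)[C@@H]1OC(=O)C=C(C)O1` holds a six-membered ring.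

What should putting chlorine in place of methyl do? The forecaster reasoned that the attack of O1 on C5 would decide the barrier. Chlorine was expected to withdraw electron density through the conjugated system and make C5 a better electrophile. The methyl group was expected to do the opposite. Chlorine should also make O2 a poorer donor, but the forecaster judged that penalty secondary. It expected the chloro member to have the lower barrier, and it guessed a moderate gap between the members.

Energies are given in electronic energy at ωB97M-V/def2-TZVP//B3LYP-D3(BJ)/def2-SVP in the gas phase, unless something else is named, and a barrier is counted from the separated molecules. The blind forecast that the chloro member would have the lower barrier does not hold: the barrier in electronic energy above the separated molecules at ωB97M-V/def2-TZVP//B3LYP-D3(BJ)/def2-SVP in the gas phase for the methyl member, 3.0 kcal/mol, is lower than that for the chloro member, 4.6 kcal/mol. On the size of the difference, the blind forecast of 2.0 kcal/mol for the gap by which the chloro member would lie below the other, both barriers taken in electronic energy above the separated molecules at ωB97M-V/def2-TZVP//B3LYP-D3(BJ)/def2-SVP in the gas phase, came out 3.6 kcal/mol too large.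

Read from one member to the other, the barrier in electronic energy above the separated molecules at ωB97M-V/def2-TZVP//B3LYP-D3(BJ)/def2-SVP in the gas phase of the methyl member lies 1.6 kcal/mol below that of the chloro member. For the level of the geometries, the barrier in electronic energy above the separated molecules at B3LYP-D3(BJ)/def2-SVP in the gas phase for the chloro member, 0.0 kcal/mol, is higher than that for the methyl member, -2.4 kcal/mol.

What do the two transition states look like? The charges are IAO charges and the bond orders are of Wiberg's kind, in the IAO basis, at B3LYP-D3(BJ)/def2-SVP. The transition state is early in both members.

How far have the forming bonds O2-C8 and C5-O1 come? The mean share of their change in bond order that the two forming bonds have made at the transition state of the methyl member, 17%, is smaller than that at the transition state of the chloro member, 29%.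

How evenly do they change? The synchronicity at the transition state of the methyl member, 0.99, is larger than that at the transition state of the chloro member, 0.70. At the transition state of the methyl member, C5-O1 and O2-C8 are about equally far along.

What charge sits on the two oxygens that are gaining bonds? O2, the oxygen on C6, carries -0.43 e on O2 at the transition state of the methyl member and -0.41 e on O2 at the transition state of the chloro member. For the aldehyde oxygen, the charge on O1 at the transition state of the chloro member, -0.33 e, is more positive than that at the transition state of the methyl member, -0.40 e. The two members are about the same in the charge on C5 and the charge on C8, all at the transition state.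

Where does the step end? The reaction energy in electronic energy between the separate, relaxed molecules of the two sides at ωB97M-V/def2-TZVP//B3LYP-D3(BJ)/def2-SVP in the gas phase for the methyl member, -33.3 kcal/mol, is lower than that for the chloro member, -23.6 kcal/mol.

Does the mean share of bond change made at the transition state go along with the barrier here?

In this pair the lower barrier in electronic energy above the separated molecules at ωB97M-V/def2-TZVP//B3LYP-D3(BJ)/def2-SVP in the gas phase goes with the smaller mean share of their change in bond order that the two forming bonds have made at the transition state.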